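`C=CC[N+:3](=[CH2:7])[O-:5].FC(F)(F)[CH:4]=[CH2:9]`

Two new bonds have to be made: C7-C9 and O5-C4. C7-N3 drops to a single bond in the same step, and C9-C4 drops to a single bond too. I write the partners down. One is `C=CC[N+:3](=[CH2:7])[O-:5]`, with C7 as its methylene end, O5 on N3 and an allyl group on N3. The allyl group takes no part in these bond changes. The other partner is an alkene with C4 and C9 as its two carbons, and C9 is the bare methylene end. In the product N3, C7, C9, C4 and O5 make up a five-membered ring.

The one change sits on C4. In one member C4 carries a trifluoromethyl group, `[CH2:9]=[CH:4]C(F)(F)F`. In the other it carries a cyclopropyl group, `[CH2:9]=[CH:4]C1CC1`. The new bond O5-C4 forms at that very atom. The group stands directly on a reacting atom. I have three questions. How high is the barrier in each member? What charge sits on C4 and on O5 at the transition state? Where does each step end?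

Before any energy, I fix the terms: energies are given in electronic energy at ωB97M-V/def2-TZVP//B3LYP-D3(BJ)/def2-SVP in the gas phase, unless something else is named, and a barrier is counted from the separated molecules. Now the effect of the change. From the cyclopropyl member to the trifluoromethyl member the barrier in electronic energy above the separated molecules at ωB97M-V/def2-TZVP//B3LYP-D3(BJ)/def2-SVP in the gas phase goes down by 2.7 kcal/mol, from 11.5 kcal/mol to 8.8 kcal/mol. I take one more look at the same two members. The barrier in electronic energy above the separated molecules at B3LYP-D3(BJ)/def2-SVP in the gas phase for the cyclopropyl member, 6.4 kcal/mol, is higher than that for the trifluoromethyl member, 3.2 kcal/mol.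

Now I look inside each transition state. I fix two more terms: bond orders are Wiberg bond orders in the IAO basis and charges are IAO charges, at B3LYP-D3(BJ)/def2-SVP. How far along is each member? The transition state is early in both members. And the progress of the two forming bonds, the evenness of their progress, the charges on C7 and C9? The two members are about the same in the mean share of their change in bond order that the two forming bonds have made, the charge on C7, the charge on C9 and the synchronicity, all at the transition state. I turn to where each step ends, at `C=CCN1CC[C@H](C(F)(F)F)O1` and at `C=CCN1CC[C@H](C2CC2)O1`. The reaction energy in electronic energy between the separate, relaxed molecules of the two sides at ωB97M-V/def2-TZVP//B3LYP-D3(BJ)/def2-SVP in the gas phase for the trifluoromethyl member, -37.5 kcal/mol, is lower than that for the cyclopropyl member, -36.3 kcal/mol.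

Back to the atom that carries the group. C4 takes the new bond to O5, and I ask what charge it holds at the transition state. The charge on C4 at the transition state of the trifluoromethyl member, -0.15 e, is more negative than that at the transition state of the cyclopropyl member, -0.07 e. Then the other end of O5-C4. O5 is drawn with a formal negative charge in the starting molecule. The charge on O5 at the transition state of the cyclopropyl member, -0.47 e, is more negative than that at the transition state of the trifluoromethyl member, -0.42 e. Does the barrier go along with the charge on O5 here?

In this pair the lower barrier in electronic energy above the separated molecules at ωB97M-V/def2-TZVP//B3LYP-D3(BJ)/def2-SVP in the gas phase goes with the less negative charge on O5 at the transition state.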